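`C[C:3]#[N+:1][CH-:4][C:9](Cl)=[CH2:5]>>C[C:3]1=[N:1][CH:4]=[C:9](Cl)[CH2:5]1`

`C[C:3]#[N+:1][CH-:4][C:9](F)=[CH2:5]>>C[C:3]1=[N:1][CH:4]=[C:9](F)[CH2:5]1`

Taken from left to right as drawn, each of the two reactions is a 1,5-electrocyclisation of a C-vinyl nitrile ylide.

One atom separates the two structures: the chloro member carries chlorine on C9, and the fluoro member carries fluorine there. On the left-hand side of each reaction stands an open chain. C3 is joined to a positive N1 by a triple bond, N1 to a negative C4, and C4 to C9, which bears the halogen and is joined to the methylene end C5 by a double bond. On the right-hand side stands a neutral five-membered ring of C3, N1, C4, C9 and C5. The new bond is C3-C5, and it closes the ring. C3-N1 is a double bond on the right-hand side, its third bond gone. C4-C9 rises to a double bond, and C9-C5 drops to a single bond. On both sides the halogen sits on C9, an atom whose bonds change, next to C5, one end of the new bond.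

Structures are not part of the comparison: reactants and products are those optimised at B3LYP-D3(BJ)/def2-SVP for both levels; either member's reaction energy is a difference between the reactant and the product, each at its lowest located minimum: right-hand side less left-hand side; neither the kind of energy nor the medium changes: each number is an electronic reaction energy in the gas phase; reaction energies are ranked with their signs, the more negative being the lower, and not ranked at 1.0 kcal/mol or less apart.

The reaction energies at B3LYP/def2-SVP are -38.8 kcal/mol (the chloro member) and -35.2 kcal/mol (the fluoro member); the two differ by 3.6 kcal/mol, with the chloro member the lower.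

The chloro member's reaction energy at B3LYP-D3(BJ)/def2-SVP amounts to -39.7 kcal/mol, the fluoro member's to -36.7 kcal/mol, so that the chloro member lies 3.0 kcal/mol lower.

Subtracting the chloro member's reaction energy from the fluoro member's gives the energy of a formal exchange: the fluoro member's reaction forwards, the chloro member's backwards.

On going from B3LYP/def2-SVP to B3LYP-D3(BJ)/def2-SVP the reaction energy of the chloro member shifts by -0.9 kcal/mol, the one of the fluoro member by -1.5 kcal/mol; the difference between the two changes by 0.6 kcal/mol, from +3.6 kcal/mol to +3.0 kcal/mol.

From 108 reactions of this class 121 pairs were formed and counted: the median sizes are 0.9 kcal/mol for the shift of a reaction energy and 0.5 kcal/mol for the change of a difference; in eight pairs out of ten the change stays at 0.9 kcal/mol or less; 87 pairs can be ranked at B3LYP/def2-SVP, and at B3LYP-D3(BJ)/def2-SVP the ranking is unchanged in 78, reversed in none and lost, as too close, in 9; this pair was itself counted for the class.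

For one more pair from the class, take the difference as it stands at B3LYP/def2-SVP and use that value at B3LYP-D3(BJ)/def2-SVP: eight pairs out of ten stay within 0.9 kcal/mol; the lower member stays the lower in 78 of 87 pairs that can be ranked; one reaction energy alone shifts by 0.9 kcal/mol in the median, more than the 0.5 kcal/mol of a difference but short of double; the accuracy of either level is not what these counts test.

This pair's own difference changes by 0.6 kcal/mol between the two settings, within the rule's 0.9 kcal/mol; the ranking is the same both times: the chloro member lies lower at B3LYP/def2-SVP and at B3LYP-D3(BJ)/def2-SVP.

How often such an estimate holds was counted on some computed cases of the class; for further cases it may hold less often.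

With the geometries unchanged, a better level, ωB97M-V/def2-TZVP, gives reaction energies of -49.3 kcal/mol for the chloro member and -45.7 kcal/mol for the fluoro member.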